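`CO[C@H]1[C@H]([N+](=O)[O-])[C@@H:3]2[CH:7]=[CH:2][C@H:4]1[N:8]=[N:6]2`

Two bonds have to break, C4-N8 and N6-C3, and no new bond has to be made between atoms that are apart: the two nitrogens N8 and N6 leave the molecule as dinitrogen. Drawn out, the job is this: `CO[C@H]1[C@H]([N+](=O)[O-])[C@@H:3]2[CH:7]=[CH:2][C@H:4]1[N:8]=[N:6]2>>CO[C@H]1[C@H]([N+](=O)[O-])[CH:3]=[CH:7][CH:2]=[CH:4]1.[N:8]#[N:6]`. As drawn, from left to right, this step is a retro-Diels-Alder loss of dinitrogen from the bridged adduct of an azine and an alkene or allene.

Take the left-hand side apart. C3 and C4 are the bridgeheads of a bicycle, and three bridges of two atoms each run between them. One bridge is N6 and N8, with a double bond between the two nitrogens. One is C7 and C2, with a carbon-carbon double bond. The third is a saturated pair of carbons: the one next to C3 carries the nitro group, and the one next to C4 carries the methoxy group. Each ring of the bicycle has six atoms. Those two substituted carbons stay untouched in the drawing, and on the right-hand side they sit next to each other in a six-membered carbon ring with two double bonds.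

Now the bookkeeping in that ring: C3-C7 rises to a double bond, C4-C2 rises to a double bond, and C7-C2 drops to a single bond. N8-N6 is drawn double on the left and triple on the right.

From a step like this a synthetic chemist wants a height, a place for the top of the climb, and an energy balance. Some terms come in here: by bond order is meant the Wiberg bond order in the IAO basis, by charge the IAO charge. Unless something else is named, barriers are counted from the minimum at the reactant end of the path and given in electronic energy, in the gas phase, at B3LYP-D3(BJ)/def2-SVP. Along the path the bonds change in one stage.

Where does the transition state lie? 23% of the stretch of the path in which the bonds change lies before the transition state. The atoms to look at in that region are C4 and N8, and N6 and C3. 23% of the way along the stretch of the path in which the bonds change, the electronic energy at B3LYP-D3(BJ)/def2-SVP in the gas phase lies 5.1 kcal/mol above the minimum at the reactant end of the path; C4-N8 measures 1.77 Å (bond order 0.63), N6-C3 measures 1.84 Å (0.58).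

How far have the breaking bonds gone in bond order at the transition state? At the transition state the two breaking bonds stand, on average, at 33% of their change in bond order; under 40% counts as early and over 60% as late, so it is early; the per cent of the stretch measures something else, the place on the way.

How high is the barrier? The calculation gives a 5.1 kcal/mol barrier at B3LYP-D3(BJ)/def2-SVP in the gas phase, in electronic energy, above the minimum at the reactant end of the path. Beside that stands an 8.4 kcal/mol barrier at ωB97M-V/def2-TZVP//B3LYP-D3(BJ)/def2-SVP in the gas phase, in electronic energy, above the minimum at the reactant end of the path.

Now the same atoms once more, C4 and N8, N6 and C3. 74% of the way along the stretch of the path in which the bonds change, the electronic energy at B3LYP-D3(BJ)/def2-SVP in the gas phase lies 17.8 kcal/mol below the minimum at the reactant end of the path; C4-N8 measures 2.30 Å (bond order 0.11), N6-C3 measures 2.33 Å (0.10). The point at 74% of that stretch is not the path's end: its energy stands 20.9 kcal/mol above the minimum at the product end of the path. The whole step comes to a reaction energy of -38.7 kcal/mol at B3LYP-D3(BJ)/def2-SVP in the gas phase, in electronic energy, between the minima at the two ends of the path.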